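Let us put the reaction on the board and read what is drawn: `[H]/N=[CH:6]\[NH:1]C.CO[C:4](C)=[CH2:5]>>[H]/N=[CH:6]\[CH2:5][C:4](C)(OC)[NH:1]C`. On the left, C6 carries one hydrogen and a double bond to a nitrogen that bears its own hydrogen, and C6 is also joined to N1. N1 in turn carries a methyl group and a hydrogen. In the partner, C4 carries a methoxy group and a methyl group, and C5 is a methylene end, joined to C4 by a double bond.

Now we compare the two sides of the arrow. On the right, C6 keeps its hydrogen and its double bond to the nitrogen, and its other neighbour is now C5. C5 has become a methylene link between C6 and C4. C4 has four neighbours joined by single bonds: the oxygen of the methoxy group, the methyl group, C5 and N1. N1 keeps its methyl group and its hydrogen. We can write the changes down one by one. C5-C6 forms. C4-N1 forms. N1-C6 breaks. C4-C5 drops to a single bond. At the transition state the reacting atoms form a ring of four atoms: C4, C5, C6 and N1.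

The drawing tells us which bonds change, and it is silent on the rest. So two questions go on the board. Where along the path does the transition state lie? And do the bonds change together, or one after the other?

We need two conventions for the numbers that come. For the energies, energies are given in electronic energy at B3LYP-D3(BJ)/def2-SVP in the gas phase, unless something else is named, and a barrier is counted from the complex of the two partners. For the bonds, the charges are IAO charges and the bond orders are of Wiberg's kind, in the IAO basis.

We start the walk by placing the saddle point. The transition state comes at 44% of the stretch of the path in which the bonds change, and judged by how far the bond changes have come, the transition state is central.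

Let us stop there and look at the ring, taking the three bonds C5-C6, C4-N1 and N1-C6 in turn. 44% into the stretch of the path in which the bonds change, the electronic energy at B3LYP-D3(BJ)/def2-SVP in the gas phase stands at 62.8 kcal/mol above the complex of the two partners; C5-C6 is 1.74 Å long (bond order 0.69), C4-N1 is 2.06 Å long (0.38), N1-C6 is 1.55 Å long (0.81).

The climb to this saddle point comes out as a barrier in electronic energy above the complex of the two partners at B3LYP-D3(BJ)/def2-SVP in the gas phase that comes to 62.8 kcal/mol. Right beside it stands a barrier in electronic energy above the complex of the two partners at ωB97M-V/def2-TZVP//B3LYP-D3(BJ)/def2-SVP in the gas phase that comes to 63.9 kcal/mol.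

We go on past the saddle point, toward the product end. The bond to watch now is N1-C6, the one that breaks, with the two forming bonds C5-C6 and C4-N1 beside it on the board. 77% into the stretch of the path in which the bonds change, the electronic energy at B3LYP-D3(BJ)/def2-SVP in the gas phase stands at 39.0 kcal/mol above the complex of the two partners; C5-C6 is 1.56 Å long (bond order 0.95), C4-N1 is 1.60 Å long (0.85), N1-C6 is 1.88 Å long (0.34).

At 77% of that stretch the path is not yet at its end: the energy there lies 33.0 kcal/mol above the minimum at the product end of the path. The whole step has a reaction energy in electronic energy between the minima at the two ends of the path at B3LYP-D3(BJ)/def2-SVP in the gas phase that comes to 6.0 kcal/mol.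

What, then, of the sequence we asked about?

The path has a single stage, and along the path C5-C6 changes before N1-C6. In the calculation, C5-C6 is half changed at 34% of the stretch of the path in which the bonds change, and N1-C6 is half changed at 60% of that stretch.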